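Start with the groups at the reacting atoms, as drawn in `C/[N:3]=[N+:4](\C)[N-:2]C(=O)C(F)(F)F.CC(=O)O[CH:7]=[CH2:9]>>CC(=O)O[C@@H:7]1[N:3](C)[N:4](C)[N:2](C(=O)C(F)(F)F)[CH2:9]1`. As drawn, from left to right, this step is a 1,3-dipolar cycloaddition of an azimine to an alkene. The azimine is a chain of three nitrogens. At one end, N3 carries a methyl group and a double bond to the central N4. N4 carries the second methyl group and the positive formal charge. At the other end, N2 carries the negative formal charge and a trifluoroacetyl group, bonded through its carbonyl carbon. That carbonyl carbon in turn bears the trifluoromethyl group. The alkene is vinyl acetate. C7 carries one hydrogen and the acetoxy group, bonded through oxygen, and C9 is a methylene end. The azimine reacts at its two ends, N3 and N2, and N4 forms no new bond. Two bonds form in this step: N3-C7 joins the methyl-bearing end of the azimine to the acetoxy-bearing carbon, and N2-C9 joins the trifluoroacetyl-bearing end to the methylene carbon. In the same step, the N3-N4 double bond drops to a single bond, and the C7-C9 double bond drops to a single bond. The saddle point has the endo shape, with acetoxy as the reference group. New in the product is a five-membered ring of C7, N3, N4, N2 and C9, with neither formal charge remaining. C7 is now a stereocentre bearing N3, and C9 is a ring methylene bearing N2. Measured from the separated molecules, the two barriers share one level, B3LYP-D3(BJ)/def2-SVP, which also gave geometries and harmonic frequencies; each gas counts as ideal, 1 atm, 298.15 K; in this class two molecules meet at the saddle point. Zero-point energy, thermal enthalpy and entropy all change on the way up; the first two changes, and minus the temperature times the third, make the electronic barrier a free energy of activation. This step's barrier goes from 6.1 kcal/mol in electronic energy to 22.8 kcal/mol in free energy: by +16.7 kcal/mol. By itself the entropy term is +15.7 kcal/mol: two molecules that moved freely are one unit at the saddle point, and that motion is now vibration. Four in five of 198 counted steps of the class show a correction from +14.1 kcal/mol to +16.4 kcal/mol, median +15.4 kcal/mol; this step's correction lies over that range. Adding 15.4 kcal/mol to the electronic barrier of each of these steps gave the one in free energy to within 1.3 kcal/mol in at least four cases in five: the margin to keep. This step's own sum, 21.5 kcal/mol, misses the computed 22.8 kcal/mol by 1.3 kcal/mol: inside the margin; the margin is the longer of that range's two sides from the median, so a step beyond the end nearer the median can still lie inside it. B3LYP-D3(BJ)/def2-SVP puts this step's electronic barrier too low: on the same geometries ωB97M-V/def2-TZVP gives 17.1 kcal/mol.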